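Look first at what sits on the reacting atoms. The diene `[CH2:9]=[CH:7][C:2](=[CH2:3])Br` carries its bromine on C2, an inner carbon, while the two ends, C3 and C9, are plain methylene groups. The aldehyde `[O:5]=[CH:4]c1cccs1` has a thienyl ring on C4, and O5 is the carbonyl oxygen. What has to happen? C3-C4 forms and C9-O5 forms, C2-C7 rises to a double bond, and C2-C3, C7-C9 and C4-O5 drop to single bonds. The reacting atoms make a ring of six at the transition state, in the exo arrangement, and the product is `BrC1=CCO[C@@H](c2cccs2)C1`.

How high would you place the saddle point from the drawing alone? The forecaster reasoned that a carbonyl group without any acid to help it should be a poor partner for this diene. It thought the thienyl group would make the aldehyde carbon less electrophilic, and it thought the bromine would take some electron density from the diene. The diene was also expected to pay for reaching the s-cis form. The forecaster concluded that the barrier should lie above that of an all-carbon case. For the reaction energy, the forecaster argued that two sigma bonds would replace two pi bonds, but that giving up a strong carbonyl and its conjugation with the thienyl ring should reduce the release of energy.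

Now you need a convention: unless something else is named, an energy here is an electronic energy at ωB97M-V/def2-TZVP on geometries from B3LYP-D3(BJ)/def2-SVP in the gas phase, and a barrier is counted from the separated molecules. With that fixed, the calculation finds a barrier in electronic energy above the separated molecules at ωB97M-V/def2-TZVP//B3LYP-D3(BJ)/def2-SVP in the gas phase that comes to 27.7 kcal/mol. On the height, the blind forecast of 31.0 kcal/mol for the barrier in electronic energy above the separated molecules at ωB97M-V/def2-TZVP//B3LYP-D3(BJ)/def2-SVP in the gas phase came out 3.3 kcal/mol too high. For the whole step you get a reaction energy of -24.2 kcal/mol in electronic energy between the separate, relaxed molecules of the two sides at ωB97M-V/def2-TZVP//B3LYP-D3(BJ)/def2-SVP in the gas phase. The blind forecast of -14.0 kcal/mol for the reaction energy in electronic energy between the separate, relaxed molecules of the two sides at ωB97M-V/def2-TZVP//B3LYP-D3(BJ)/def2-SVP in the gas phase came out 10.2 kcal/mol too high.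

From where else can you count? The two partners form a complex, and from there the same saddle point has a barrier in electronic energy above the complex of the two partners at ωB97M-V/def2-TZVP//B3LYP-D3(BJ)/def2-SVP in the gas phase that comes to 28.4 kcal/mol.

What do other levels say on the same geometries? Side by side, keeping the structures of the saddle point and of the minima on both sides as B3LYP-D3(BJ)/def2-SVP gave them, the barrier in electronic energy above the separated molecules in the gas phase is 22.0 kcal/mol at B3LYP-D3(BJ)/def2-SVP, 27.3 kcal/mol at M06-2X/def2-TZVP, 25.7 kcal/mol at ωB97X-D/def2-SVP and 27.7 kcal/mol at ωB97M-V/def2-TZVP. Against the geometry's own level, going from B3LYP-D3(BJ)/def2-SVP to M06-2X/def2-TZVP//B3LYP-D3(BJ)/def2-SVP, in electronic energy in the gas phase, raises the barrier, counted from the separated molecules, by 5.2 kcal/mol. Likewise, going from B3LYP-D3(BJ)/def2-SVP to ωB97X-D/def2-SVP//B3LYP-D3(BJ)/def2-SVP, in electronic energy in the gas phase, raises the barrier, counted from the separated molecules, by 3.7 kcal/mol.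

Last, the medium. For acetonitrile, going from the gas phase to a conductor-like polarizable continuum model of acetonitrile at B3LYP-D3(BJ)/def2-SVP, in electronic energy, raises the barrier, counted from the separated molecules, by 1.9 kcal/mol, while going from the gas phase to the SMD (solvation model based on density) continuum model of acetonitrile at B3LYP-D3(BJ)/def2-SVP, in electronic energy, moves the barrier, counted from the separated molecules, by 0.9 kcal/mol, which counts as about the same. For toluene, going from the gas phase to a conductor-like polarizable continuum model of toluene at B3LYP-D3(BJ)/def2-SVP, in electronic energy, moves the barrier, counted from the separated molecules, by 1.0 kcal/mol, which counts as about the same, and going from the gas phase to the SMD (solvation model based on density) continuum model of toluene at B3LYP-D3(BJ)/def2-SVP, in electronic energy, moves the barrier, counted from the separated molecules, by 0.6 kcal/mol, which counts as about the same.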